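`C[c:7]1[n:3][n:2](C2OCCO2)[c:1](=O)[o:4]1`

A methyl group sits on C7. N2 bears a five-membered ring of three carbons and two oxygens, joined through the carbon that stands between those two oxygens. C1 bears an exocyclic carbonyl oxygen. C7, N2 and C1 all belong to one further five-membered ring, made up of C7, N3, N2, C1 and O4, and the reactant carries no formal charge. The reaction as drawn is `C[c:7]1[n:3][n:2](C2OCCO2)[c:1](=O)[o:4]1>>C[C:7]#[N+:3][N-:2]C1OCCO1.O=[C:1]=[O:4]`.

The step drawn here, read from left to right, is a loss of carbon dioxide from a 1,3,4-oxadiazol-2(3H)-one to a nitrile imine.

How are the atoms of that ring linked? Reading around it, C7 is bonded to N3 and O4, N3 to N2, N2 to C1, and C1 to O4. The two nitrogens are neighbours, and O4 stands between the two carbons C7 and C1.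

Which ring bonds break? Two do: C7-O4 breaks and N2-C1 breaks. These two bonds stand on either side of C1-O4, so the ring opens into two molecules, one holding C1 and O4, the other holding C7, N3 and N2. No bond forms between atoms that were apart in the reactant.

What is new in the smaller molecule? C1-O4 rises to a double bond, and C1 now bears two doubly bonded oxygens in `O=C=O`.

What is new in the larger one? In `C[C:7]#[N+:3][N-:2]C1OCCO1`, C7-N3 rises to a triple bond. The chain is open, N3 carries a formal positive charge and N2 a formal negative charge. C7 keeps its methyl group, and N2 keeps its ring of three carbons and two oxygens.

Both barriers count from the reactant at its lowest located minimum, at B3LYP-D3(BJ)/def2-SVP in the gas phase, with geometries and harmonic frequencies of that level; in this class one molecule passes through the saddle point.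

The energy that vibrations keep at absolute zero, the zero-point energy, differs between starting point and saddle point: that difference is added.

A correction of -3.4 kcal/mol leads from 53.9 kcal/mol in electronic energy to 50.5 kcal/mol with zero-point energy.

Over 83 counted reactions of the class: a median of -3.3 kcal/mol, -3.6 kcal/mol to -3.0 kcal/mol for four in five.

What to try on a further reaction of the class: take off 3.3 kcal/mol, allow a margin of 0.3 kcal/mol; at least four cases in five stayed inside that.

Here: 50.6 kcal/mol with the median correction, 50.5 kcal/mol by the calculation: 0.1 kcal/mol apart, inside the margin.

How often such an estimate holds was counted on some computed cases of the class; for further cases it may hold less often.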